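At the reactant end of the path stands a single molecule, `O=[S@]1OCC=C[C@@H]1c1ccncc1`, with every bond of its ring in place. The reaction as drawn is `O=[S@:3]1[O:1][CH2:2][CH:8]=[CH:4][C@@H:7]1c1ccncc1>>O=[S:3]=[O:1].c1cc(/[CH:7]=[CH:4]\[CH:8]=[CH2:2])ccn1`. The ring of the reactant has six members, running S3, O1, C2, C8, C4, C7 and back to S3. S3 carries a further oxygen outside the ring, and both S3 and C7 are drawn as stereocentres. C7 carries the pyridine ring, attached through the carbon opposite the ring nitrogen. C2 is a methylene group, and C8 and C4 are joined by the carbon-carbon double bond of the ring.

The step drawn here, read from left to right, is a retro-hetero-Diels-Alder loss of sulfur dioxide from a sultine to a diene.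

Two bonds of the ring break, C7-S3 and C2-O1. S3 keeps O1 and the other oxygen and leaves as sulfur dioxide. The carbons C2, C8, C4 and C7 stay joined as an open chain, with the pyridine ring on C7. In the drawing O1-S3 rises to a double bond. C7-C4 rises to a double bond, C8-C2 rises to a double bond, and C4-C8 drops to a single bond. Each of these changes lies between atoms already joined in the reactant.

Energies and bond orders now enter the account. Energies are given in electronic energy at B3LYP-D3(BJ)/def2-SVP in the gas phase, unless something else is named, and a barrier is counted from the minimum at the reactant end of the path. The transition state computed for this step is the endo one. Charges are IAO charges and bond orders are Wiberg bond orders in the IAO basis. Along the path the bonds change in one stage.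

The pairs to watch along the path are C7 with S3 and C2 with O1. At 26% of the stretch of the path in which the bonds change the electronic energy at B3LYP-D3(BJ)/def2-SVP in the gas phase is 10.3 kcal/mol above the minimum at the reactant end of the path, with C7-S3 at 2.19 Å (bond order 0.59), C2-O1 at 1.48 Å (0.88).

Where does the transition state lie? The transition state lies at 53% of the stretch of the path in which the bonds change. How high does it stand? The climb comes out as a barrier in electronic energy above the minimum at the reactant end of the path at B3LYP-D3(BJ)/def2-SVP in the gas phase that comes to 22.5 kcal/mol. Beside it stands a barrier in electronic energy above the minimum at the reactant end of the path at ωB97M-V/def2-TZVP//B3LYP-D3(BJ)/def2-SVP in the gas phase that comes to 28.6 kcal/mol. How far have the two breaking bonds changed at that point? The two breaking bonds have made 57% of their change in bond order at the transition state, on average: by that measure (under 40% early, over 60% late) it is central; where it lies on the way, in per cent of the stretch, is another measure.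

On the other side of the transition state the pairs to read remain C7 with S3 and C2 with O1. At 77% of the stretch of the path in which the bonds change the electronic energy at B3LYP-D3(BJ)/def2-SVP in the gas phase is 17.6 kcal/mol above the minimum at the reactant end of the path, with C7-S3 at 2.58 Å (bond order 0.15), C2-O1 at 2.29 Å (0.13). The point at 77% of that stretch is not the path's end: its energy stands 7.9 kcal/mol above the minimum at the product end of the path. The step as a whole comes with a reaction energy of 9.7 kcal/mol in electronic energy between the minima at the two ends of the path at B3LYP-D3(BJ)/def2-SVP in the gas phase.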